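Look at the reacting atoms in `O=[C:8]=[CH:4]F.CC(C)[CH:7]=[C:5]=O>>CC(C)[C@H:7]1[C:8](=O)[C@@H:4](F)[C:5]1=O` and ask what each one carries. C4 bears a fluorine and a hydrogen, C7 bears an isopropyl group and a hydrogen, and C5 and C8 each bear an oxygen and no other substituent.

As drawn, from left to right, this step is a [2+2] cycloaddition of two ketenes to a cyclobutane-1,3-dione.

What are you looking at on the left? One partner, `O=[C:8]=[CH:4]F`, is fluoroketene. Its C4 is double-bonded to C8, and C8 is double-bonded to oxygen. The other partner, `CC(C)[CH:7]=[C:5]=O`, is isopropylketene. Its C7 is double-bonded to C5, and C5 is double-bonded to oxygen.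

And on the right? You find one molecule, `CC(C)[C@H:7]1[C:8](=O)[C@@H:4](F)[C:5]1=O`, built on a four-membered ring of carbon atoms. Which bonds are new? C4-C5 forms, and C8-C7 forms. Notice how the partners join: in each new bond, the carbon bearing a substituent meets the carbonyl carbon of the other ketene. What is lost? C4-C8 drops to a single bond, and C7-C5 drops to a single bond.

Now each of C4 and C7 has four single bonds, and each is drawn with a defined configuration. Each of C5 and C8 has two ring neighbours and a double bond to oxygen.

The comparison is of electronic energies in the gas phase; reaction energies are differences between the separate, relaxed molecules of the two sides; the geometries come from B3LYP-D3(BJ)/def2-SVP and stay the same at both levels.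

The reaction energy of this step is -38.7 kcal/mol at B3LYP-D3(BJ)/def2-SVP, -31.4 kcal/mol at B3LYP-D3(BJ)/def2-TZVP; the shift is +7.3 kcal/mol.

Among the 52 steps counted for this class, shifts run from +6.0 kcal/mol to +8.0 kcal/mol in eight cases of ten, with a median of +6.9 kcal/mol; not among those counted, this step lies inside that span.

On a further step of the class, add 6.9 kcal/mol to its reaction energy at B3LYP-D3(BJ)/def2-SVP to estimate the one at B3LYP-D3(BJ)/def2-TZVP; the margin is 1.1 kcal/mol, as far as that span reaches from the median; it is the shift's spread that the margin measures: how near either level comes to the true value is another matter.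

Worked on this step, -38.7 kcal/mol plus 6.9 kcal/mol makes -31.8 kcal/mol; the value computed at B3LYP-D3(BJ)/def2-TZVP is -31.4 kcal/mol, 0.4 kcal/mol away, inside the margin. With the geometries unchanged, a better level, ωB97M-V/def2-TZVP, gives this step a reaction energy of -37.9 kcal/mol.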